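`CO[C:7](=[O:3])[N:4](C)[SiH3:2]`

The bonds to be made and broken, Si2-O3 and Si2-N4, stand in the reaction as drawn, `CO[C:7](=[O:3])[N:4](C)[SiH3:2]>>CO/[C:7]([O:3][SiH3:2])=[N:4]\C`. The step drawn here, read from left to right, is a 1,3-shift of a silyl group from nitrogen to oxygen. The reactant is a carbamate: C7 carries a methoxy group, a double bond to O3 and a single bond to N4. N4 has three partners in this molecule: C7, a methyl group and Si2, the silicon of a silyl group with three hydrogens. O3 has C7 as its only partner. In the product, O3 has two partners, C7 and Si2, and N4 has two, C7 and its methyl group. C7 in this molecule carries the methoxy group, O3 and N4. The N4-C7 bond rises to a double bond, and the C7-O3 bond drops to a single bond. The two molecules are isomers.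

Both levels are run on one set of geometries, from B3LYP-D3(BJ)/def2-SVP; each reaction energy is taken between the reactant and the product, each at its lowest located minimum; the energies are electronic, in the gas phase. At B3LYP-D3(BJ)/def2-SVP this step's reaction energy is 13.7 kcal/mol; at ωB97M-V/def2-TZVP it is 12.1 kcal/mol; the shift is -1.6 kcal/mol. For this class (198 counted steps), shifts run from -2.9 kcal/mol to -1.3 kcal/mol in eight cases of ten, with a median of -1.7 kcal/mol; among those counted, this step lies inside that span. On a further step of the class, the reaction energy at ωB97M-V/def2-TZVP is estimated as the one at B3LYP-D3(BJ)/def2-SVP less 1.7 kcal/mol, give or take 1.2 kcal/mol, that span's farthest reach from its median; such a margin covers the move from one level to the other and says nothing of the error left at the second. Worked on this step, 13.7 kcal/mol less 1.7 kcal/mol makes 12.0 kcal/mol; the calculation at ωB97M-V/def2-TZVP has 12.1 kcal/mol; 0.1 kcal/mol apart, inside the margin.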